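`C[C:5](=[O:9])[N:6](C)[SiH2:7]c1ccccc1`

As drawn, the reactant carries a methyl group on C5 and another methyl group on N6, and the silicon atom Si7, attached to N6, bears a phenyl ring and two hydrogens: `C[C:5](=[O:9])[N:6](C)[SiH2:7]c1ccccc1>>C/[C:5]([O:9][SiH2:7]c1ccccc1)=[N:6]\C`. As drawn, from left to right, this step is a 1,3-shift of a silyl group from nitrogen to oxygen.

The reactant is an amide in which a silyl group takes the place of the hydrogen on nitrogen. C5 is the carbonyl carbon, joined by a double bond to O9 and by single bonds to N6 and to its methyl group. N6 has three single bonds, to C5, to its methyl group and to Si7, and it carries no hydrogen. Si7 has four single bonds, to N6, to a carbon of the phenyl ring and to its two hydrogens. O9 is bonded to C5 alone. No atom on either side of the reaction carries a formal charge, and the reacting atoms are these four: Si7, N6, C5 and O9.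

One bond forms, Si7-O9, and one breaks, Si7-N6. The N6-C5 bond rises to a double bond, and C5-O9 drops to a single bond. The product is a silyl imidate: O9 now bears Si7 and links it to C5, and N6 now bears its methyl group and the double bond to C5. The phenyl ring, the two hydrogens on Si7 and both methyl groups stand in the product where they stood in the reactant.

Gas phase, electronic energies, barriers from the reactant at its lowest located minimum; the geometries come from B3LYP-D3(BJ)/def2-SVP. This step's barrier is 14.3 kcal/mol at B3LYP-D3(BJ)/def2-SVP and 12.0 kcal/mol at ωB97M-V/def2-TZVP: it moves by -2.3 kcal/mol. Eight of ten of the 77 steps of its class computed alike show a move between -3.8 kcal/mol and -1.5 kcal/mol, with a median of -2.1 kcal/mol: this step lies inside that span. A next step of this class computed alike: its barrier at B3LYP-D3(BJ)/def2-SVP plus the class's median, give or take 1.7 kcal/mol, is what to expect at ωB97M-V/def2-TZVP: it held in eight of ten or more of these steps. Tried on this step: 12.2 kcal/mol expected, 12.0 kcal/mol found at ωB97M-V/def2-TZVP: off by 0.2 kcal/mol, inside the allowance.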